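Notes to self, reading the drawing `[N-:8]=[N+:2]=[O:7].c1cncc([C:6]#[CH:9])c1>>c1cncc(-[c:6]2[o:7][n:2][n:8][cH:9]2)c1`: the alkyne carbon C6 carries a pyridine ring, attached at a ring carbon with one carbon between it and the ring nitrogen, and the alkyne carbon C9 carries a single hydrogen. The three-atom partner is an open chain with O7 at one terminus, N8 at the other and N2 in the centre. Its formal charges as drawn are plus on N2, minus on N8 and none on O7. As drawn, from left to right, this step is a 1,3-dipolar cycloaddition of nitrous oxide to an alkyne. Two bonds form: O7-C6 and N8-C9. The oxygen terminus bonds to the carbon bearing the pyridine ring, and the nitrogen terminus bonds to the carbon bearing the hydrogen. The product ring has five atoms, in the order C6, O7, N2, N8, C9, and C9 is bonded back to C6. In a Kekulé drawing of the product, O7-N2 drops to a single bond. C6-C9, triple in the alkyne, is a double bond in that drawing. The product is drawn with no formal charge on any atom. Nothing was optimised in a solvent model: the gas-phase geometries are kept, and the energy in such a model is computed on them as they are; barriers are heights above the separated molecules; the level is B3LYP-D3(BJ)/def2-SVP throughout, and the kind of energy is electronic. This step has a barrier of 24.9 kcal/mol in a conductor-like polarizable continuum model of acetonitrile and one of 23.8 kcal/mol in the SMD (solvation model based on density) continuum model of acetonitrile: a change of -1.1 kcal/mol. Looking at all 119 counted steps of this class, this change of model moves the barrier by -1.1 kcal/mol in the median; -1.3 kcal/mol to -0.7 kcal/mol covers eight of ten steps; this step, itself counted, lies within that span. Should a further step of the class come up, the class's rule gives that step's barrier in the SMD model of acetonitrile as the one in the conductor-like model of acetonitrile less 1.1 kcal/mol, plus or minus 0.4 kcal/mol (so far does the span reach from its median); the margin is as wide as the shift scatters in the class and says nothing of a model's accuracy. Put to this step, the rule gives 24.9 kcal/mol less 1.1 kcal/mol, or 23.8 kcal/mol: to the tenth the barrier computed in the SMD model of acetonitrile; with nothing taken off the gap would be 1.1 kcal/mol.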